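Start with what the drawing shows, and trust nothing else yet: `CS[C:6]1=[CH:8][C@H:5]2[CH:7]=[CH:11][C@:4]1(C)[O:10][C:9]2=O>>CS[c:6]1[c:4](C)[cH:11][cH:7][cH:5][cH:8]1.O=[C:9]=[O:10]`. C4 carries a methyl group and the ring oxygen O10, and its neighbour C6 bears the methylthio group. C5 carries one hydrogen and the carbonyl carbon C9. C9 and O10 are joined to each other, so these two atoms form a bridge across the six-membered carbocycle. C6-C8 and C7-C11 are drawn as the ring's two double bonds. Are the two bonds that hold the bridge alike? As drawn they are not: C4-O10 joins oxygen to a carbon with no hydrogen, while C5-C9 joins the carbonyl carbon to a carbon with one hydrogen. Both of them break, the bridge leaves as carbon dioxide, and the carbocycle ends as the benzene ring of `CSc1ccccc1C`.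

The step drawn here, read from left to right, is a retro-Diels-Alder loss of carbon dioxide from the bicyclic adduct of a 2-pyrone and an alkyne.

The forecaster reasoned that completing the benzene ring would make the step strongly downhill and pull the barrier down. That stabilisation should be felt only once two sigma bonds had stretched, so the barrier should still be sizeable to the forecaster. The forecaster expected C4-O10 to lengthen first, since positive character on C4 could spread into the adjacent alkene and, it mistakenly thought, onto sulfur (which sits on the middle carbon of that allyl unit and cannot take up the charge by conjugation), while negative character would gather on O10. C5-C9 should offer less polar stabilisation on stretching. The two cleavages should complete in a single continuous stage, with one transition state and no intermediate. The forecaster judged that the large energy release and the cost of breaking two sigma bonds would balance at a central transition state.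

Now to the calculation. Barriers are counted from the minimum at the reactant end of the path; unless something else is named they are given in electronic energy, in the gas phase, at B3LYP-D3(BJ)/def2-SVP. Bond orders are Wiberg bond orders in the IAO basis.

How long are C5-C9 and C4-O10 on the climb? 24% into the stretch of the path in which the bonds change, the electronic energy at B3LYP-D3(BJ)/def2-SVP in the gas phase stands at 12.3 kcal/mol above the minimum at the reactant end of the path; C5-C9 is 1.64 Å long (bond order 0.78), C4-O10 is 1.84 Å long (0.58).

Where does the transition state lie? The transition state comes at 36% of the stretch of the path in which the bonds change. The blind forecast that the transition state would be central does not hold: judged by how far the bond changes have come at the transition state, 39% on average (under 40% early, over 60% late), the transition state is early; the per cent of the stretch says where it lies on the way, which is another measure.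

And how high does that saddle point stand? The calculation gives a barrier of 19.0 kcal/mol in electronic energy above the minimum at the reactant end of the path at ωB97M-V/def2-TZVP//B3LYP-D3(BJ)/def2-SVP in the gas phase. Beside it stands a barrier of 14.0 kcal/mol in electronic energy above the minimum at the reactant end of the path at B3LYP-D3(BJ)/def2-SVP in the gas phase. The blind forecast of 28.0 kcal/mol for the barrier in electronic energy above the minimum at the reactant end of the path at B3LYP-D3(BJ)/def2-SVP in the gas phase came out 14.0 kcal/mol too high.

Do the bonds change together or one after the other? The blind forecast that C4-O10 would change before C5-C9 along the path holds: along the path C5-C9 lags behind C4-O10. C4-O10 is half changed at 35% of the stretch of the path in which the bonds change, while C5-C9 is half changed at 52% of that stretch. As to the shape of the path, the blind forecast that the path would run in one stage holds: along the path the bonds change in one stage.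

What remains of C5-C9 and C4-O10 further along? 95% into the stretch of the path in which the bonds change, the electronic energy at B3LYP-D3(BJ)/def2-SVP in the gas phase stands at 19.9 kcal/mol below the minimum at the reactant end of the path; C5-C9 is 2.36 Å long (bond order 0.09), C4-O10 is 2.36 Å long (0.02).

At 95% of that stretch the path is not yet at its end: the energy there lies 31.5 kcal/mol above the minimum at the product end of the path. The step has a reaction energy of -51.4 kcal/mol in electronic energy between the minima at the two ends of the path at B3LYP-D3(BJ)/def2-SVP in the gas phase.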